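`C[C:11]1=[CH:5][C@H:10]2[C:8](=O)[O:1][C@@H:3]1[CH:4]=[C:6]2c1ccco1`

Notes to self on a bridged lactone with a methyl group on C11 and a furyl group on C6: `C[C:11]1=[CH:5][C@H:10]2[C:8](=O)[O:1][C@@H:3]1[CH:4]=[C:6]2c1ccco1>>C[c:11]1[cH:5][cH:10][c:6](-c2ccco2)[cH:4][cH:3]1.O=[C:8]=[O:1]`. The step drawn here, read from left to right, is a retro-Diels-Alder loss of carbon dioxide from the bicyclic adduct of a 2-pyrone and an alkyne.

The left side is one molecule. Its bridgeheads are C10 and C3, each carrying one hydrogen, and three bridges of two atoms run between them. C5 and C11 are double-bonded, with C5 attached to C10 and C11 attached to C3. C6 and C4 are double-bonded, with C6 attached to C10 and C4 attached to C3. C8 and O1 are singly bonded, with C8 attached to C10 and O1 attached to C3. C8 is a carbonyl carbon, and O1 is the ring oxygen of the ester group. The furyl group is attached through the ring carbon next to its own oxygen.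

The right side is two molecules. One is carbon dioxide, made of C8, O1 and the carbonyl oxygen. The other is a benzene ring running C11, C5, C10, C6, C4, C3, with the methyl and furyl groups para to each other.

Two bonds break: C10-C8 and C3-O1. No pair of atoms is newly bonded on the right side. O1-C8 rises to a double bond. C10-C5, C10-C6, C11-C3 and C3-C4, single on the left, gain double-bond character in the benzene ring. C5-C11 and C6-C4, double on the left, are bonds of that same ring on the right.

Each reaction energy is taken between the separate, relaxed molecules of the two sides; the two levels differ in how the energy is computed, not in the structures: the geometries are those of B3LYP-D3(BJ)/def2-SVP; the energies are electronic, in the gas phase. This step's reaction energy is -50.0 kcal/mol at B3LYP/def2-SVP and -44.4 kcal/mol at B3LYP-D3(BJ)/def2-SVP: a shift of +5.6 kcal/mol. In this class, with 367 steps counted, the median shift is +5.7 kcal/mol, with eight of ten between +5.4 kcal/mol and +6.4 kcal/mol; this step, one of those counted, lies inside that span. With a further step of this class in hand, the estimate of the reaction energy at B3LYP-D3(BJ)/def2-SVP is the value at B3LYP/def2-SVP plus 5.7 kcal/mol, usually to within 0.7 kcal/mol (how far that span reaches from its median); it is the shift's spread that the margin measures: how near either level comes to the true value is another matter. On this step: -50.0 kcal/mol plus 5.7 kcal/mol gives -44.3 kcal/mol; the calculation at B3LYP-D3(BJ)/def2-SVP has -44.4 kcal/mol; the difference, 0.1 kcal/mol, is inside the margin.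

How often such an estimate holds was counted on some computed cases of the class; for further cases it may hold less often.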